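What happens, bond by bond, when `[CH2:1]=[CH:4]C` meets `[CH3:9][CH2:7][NH:3]O`, and how high is the climb?

Let us begin with what the drawing tells us, since that costs nothing. In the alkene, the double bond runs between C4 and C1. C4 carries the methyl group, and C1 is the bare methylene end. In the other partner, N3 carries a hydroxyl group, one hydrogen and an ethyl group. The ethyl group has two carbons: C7 is joined to N3, and C9 is the methyl end, which bears the hydrogen named H9.

Now put labels on the whole change: `C[CH:4]=[CH2:1].O[NH:3][CH2:7][CH3:9]>>[CH2:9]=[CH2:7].C[CH:4]([CH3:1])[NH:3]O`. Compare the two sides atom by atom. Two bonds form, H9-C1 and N3-C4. Two bonds break, C9-H9 and C7-N3. C7-C9 rises to a double bond, and C4-C1 drops to a single bond. The bond from N3 to oxygen and the bond from C4 to its methyl group are on neither list. On the right of the arrow, C4 carries N3 and two methyl groups, one of them made from C1 and H9. The reacting atoms C1, C4, N3, C7, C9 and H9 form a ring of six atoms at the transition state.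

Here is what one would expect from the drawing alone. The forecaster reasoned that this cyclic group transfer would need no charge separation and would free no radical. The path should then run in one stage. The forecaster argued that the hydroxyl group on N3 would withdraw electron density. That should make C7-N3 easier to stretch and should make N3 a poorer nucleophile toward C4. The forecaster expected C7-N3 to loosen first and N3-C4 to close last. The forecaster reasoned that the bonds lost and gained would be of the same kinds. It concluded that the transition state should sit centrally on the path. It reasoned that aligning four bond changes in one ring should carry a barrier above those of ordinary pericyclic cycloadditions.

Now for the calculation, with two conventions to fix. Energies are given in electronic energy at B3LYP-D3(BJ)/def2-SVP in the gas phase, unless something else is named, and a barrier is counted from the complex of the two partners. Alongside the lengths, by bond order is meant the Wiberg bond order in the IAO basis.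

Keep your eye on four bonds from here on: H9-C1 and N3-C4 are the ones forming, and C9-H9 and C7-N3 are the ones breaking. On the climb, the atoms to watch are N3, C4 and H9. 25% into the stretch of the path in which the bonds change, the electronic energy at B3LYP-D3(BJ)/def2-SVP in the gas phase stands at 52.0 kcal/mol above the complex of the two partners; H9-C1 is 2.18 Å long (bond order 0.03), N3-C4 is 1.76 Å long (0.51), C9-H9 is 1.10 Å long (0.91), C7-N3 is 1.49 Å long (0.97).

Do the bonds change together or one after the other? The blind forecast that the path would run in one stage holds: along the path the bonds change in one stage. For the two carbon-nitrogen bonds, the forecast that C7-N3 would change before N3-C4 along the path does not hold: along the path N3-C4 changes before C7-N3. N3-C4 is half changed at 24% of the stretch of the path in which the bonds change; C7-N3 is half changed at 72% of that stretch. The hydrogen has its own place in this sequence. Along the path N3-C4 changes before C9-H9, and along the path C9-H9 and H9-C1 change together.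

Where does the transition state lie? The transition state comes at 57% of the stretch of the path in which the bonds change. The blind forecast that the transition state would be central holds: judged by how far the bond changes have come, the transition state is central. Inside that structure, see how the bonds compare with one another. N3-C4 is further along than C9-H9 at the transition state, and C9-H9 and H9-C1 are about equally far along at the transition state. At the transition state, C9-H9 is further along than C7-N3.

Then comes your second question, the height of that saddle point. The climb comes out as a barrier in electronic energy above the complex of the two partners at B3LYP-D3(BJ)/def2-SVP in the gas phase that comes to 68.2 kcal/mol. Beside it stands a barrier in electronic energy above the complex of the two partners at ωB97M-V/def2-TZVP//B3LYP-D3(BJ)/def2-SVP in the gas phase that comes to 72.1 kcal/mol. On the height, the blind forecast of 45.0 kcal/mol for the barrier in electronic energy above the complex of the two partners at B3LYP-D3(BJ)/def2-SVP in the gas phase was 23.2 kcal/mol too low.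

Beyond the saddle point, watch C9-H9 and C7-N3 once more. 74% into the stretch of the path in which the bonds change, the electronic energy at B3LYP-D3(BJ)/def2-SVP in the gas phase stands at 47.3 kcal/mol above the complex of the two partners; H9-C1 is 1.10 Å long (bond order 0.87), N3-C4 is 1.48 Å long (0.94), C9-H9 is 1.97 Å long (0.07), C7-N3 is 1.76 Å long (0.47). The point at 74% of that stretch is not the path's end: its energy stands 45.9 kcal/mol above the minimum at the product end of the path. The calculation gives a reaction energy in electronic energy between the minima at the two ends of the path at B3LYP-D3(BJ)/def2-SVP in the gas phase that comes to 1.4 kcal/mol.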